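What can be read off the drawing before any energy is named? The reaction in hand is `CC(=O)N[c:6]1o[cH:7][cH:9][cH:3]1.C1COC([CH:8]=[O:1])O1>>CC(=O)N[C@:6]12O[C@H:7]([CH:9]=[CH:3]1)[C@H:8](C1OCCO1)[O:1]2`. One partner is the furan `CC(=O)N[c:6]1[cH:3][cH:9][cH:7]o1`, which carries an acetamido group on C6, and the other is the aldehyde `[O:1]=[CH:8]C1OCCO1`, whose carbonyl joins C8 to O1. The second member of the pair starts from `CO[c:6]1[cH:3][cH:9][cH:7]o1`, with a methoxy group on that same carbon and the aldehyde unchanged. Two bonds form, C7-C8 and C6-O1. The varied group stands directly on an atom that gains a bond. C6 holds nitrogen in one member and oxygen in the other, and the ring oxygen separates C6 from C7, which carries only hydrogen.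

From these structures the forecaster reasoned that C7 would attack C8 and that C6 would take O1 with its bond lagging. Positive charge should then collect on C6, where the lone pair of the attached atom could stabilise it. The forecaster judged that nitrogen would do this job better than oxygen, even with part of its lone pair committed to the acetyl carbonyl. The forecaster expected a further stabilisation from the hydrogen on that nitrogen, which could reach toward O1 and the acetal oxygens of the partner. The forecaster concluded that the acetamido member would have the lower barrier and that the gap would be clear.

What follows is electronic energy at ωB97M-V/def2-TZVP on geometries from B3LYP-D3(BJ)/def2-SVP in the gas phase, with each barrier counted from the separated molecules, wherever nothing else is named. The blind forecast that the acetamido member would have the lower barrier does not hold: the barrier in electronic energy above the separated molecules at ωB97M-V/def2-TZVP//B3LYP-D3(BJ)/def2-SVP in the gas phase for the methoxy member, 8.4 kcal/mol, is lower than that for the acetamido member, 11.5 kcal/mol. On the size of the gap, the blind forecast of 2.0 kcal/mol for the gap by which the acetamido member would lie below the other, both barriers taken in electronic energy above the separated molecules at ωB97M-V/def2-TZVP//B3LYP-D3(BJ)/def2-SVP in the gas phase, came out 5.1 kcal/mol too large. Member against member, the barrier in electronic energy above the separated molecules at ωB97M-V/def2-TZVP//B3LYP-D3(BJ)/def2-SVP in the gas phase of the acetamido member lies 3.1 kcal/mol above that of the methoxy member.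

What has to be known next is how each transition state is built. For what comes now, charges are IAO charges and bond orders are Wiberg bond orders in the IAO basis, at B3LYP-D3(BJ)/def2-SVP. The group stands on C6. The bond to ask about now is C6-O1, the one that closes onto that atom. How long is it at each saddle point? C6-O1 at the transition state of the acetamido member, 2.16 Å, is shorter than that bond at the transition state of the methoxy member, 2.25 Å. What of the other new bond, C7-C8, at the carbon that carries only hydrogen? The acetamido member shows a C7-C8 distance of 1.75 Å at the transition state of the acetamido member, and the methoxy member shows a C7-C8 distance of 1.78 Å at the transition state of the methoxy member. Within each member, which of the two bonds has come further? At the transition state of the acetamido member, C6-O1 is less advanced than C7-C8, and at the transition state of the methoxy member, C6-O1 is less advanced than C7-C8. Where along the path does each saddle point stand? The transition state is central in both members.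

What sits on C6 itself, the atom bearing the group? The charge on C6 at the transition state of the methoxy member, 0.48 e, is more positive than that at the transition state of the acetamido member, 0.40 e. And on the other reacting atoms? The two members are about the same in the charge on C7, the charge on C8 and the charge on O1, all at the transition state. Where does each reaction finish once both bonds have formed? The reaction energy in electronic energy between the separate, relaxed molecules of the two sides at ωB97M-V/def2-TZVP//B3LYP-D3(BJ)/def2-SVP in the gas phase for the acetamido member, -6.2 kcal/mol, is higher than that for the methoxy member, -10.0 kcal/mol.

Does the distance at the transition state go along with the barrier in this pair?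

In this pair the lower barrier in electronic energy above the separated molecules at ωB97M-V/def2-TZVP//B3LYP-D3(BJ)/def2-SVP in the gas phase goes with the longer C6-O1 distance at the transition state.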